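What is actually on the page? The drawing comes before any claim: `C1COC([C:5]#[CH:7])O1.C[S:9][OH:3]>>C[S@:9]([C:5](C1OCCO1)=[CH2:7])=[O:3]`. On the left, C5 of the alkyne carries a five-membered ring with two oxygen atoms, and its neighbour C7 is the terminal carbon, with one hydrogen on it. In the other partner, S9 carries a methyl group and O3, and O3 carries H3. Reading both sides of the arrow, C5-S9 forms, C7-H3 forms and O3-H3 breaks, while C7-C5 is drawn triple on the left and double on the right, and O3-S9 goes from single to double. So H3 ends on the terminal carbon, and sulfur ends on the carbon with the ring. The step drawn here, read from left to right, is a syn addition of a sulfenic acid to an alkyne over five centres, giving the vinyl sulfoxide.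

A sceptic next has to ask where the computed structures come from. The saddle point and the minima on both sides were optimised at B3LYP-D3(BJ)/def2-SVP, and every other level here is a single point on those structures. Unless something else is named, an energy here is an electronic energy at B3LYP-D3(BJ)/def2-SVP in the gas phase and a barrier is counted from the complex of the two partners. How much does the barrier depend on the level chosen for the energy? Which way does it shift at each other level, and by how much?

What does a single point at M06-2X/6-31G(d) do to the barrier? In the calculation, from B3LYP-D3(BJ)/def2-SVP to M06-2X/6-31G(d)//B3LYP-D3(BJ)/def2-SVP the barrier, counted from the complex of the two partners, rises by 3.4 kcal/mol; both barriers are in electronic energy in the gas phase. And a single point at PBE0-D3(BJ)/def2-TZVP? Here, from B3LYP-D3(BJ)/def2-SVP to PBE0-D3(BJ)/def2-TZVP//B3LYP-D3(BJ)/def2-SVP the barrier, counted from the complex of the two partners, falls by 3.6 kcal/mol; both barriers are in electronic energy in the gas phase. One level remains to be checked, ωB97X-D/def2-TZVP. For this one, from B3LYP-D3(BJ)/def2-SVP to ωB97X-D/def2-TZVP//B3LYP-D3(BJ)/def2-SVP the barrier, counted from the complex of the two partners, rises by 3.6 kcal/mol; both barriers are in electronic energy in the gas phase.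

Shifts alone leave open what the barriers themselves are, so they come next, in the same order of levels. The geometry's own level has a barrier that comes to 12.5 kcal/mol above the complex of the two partners, in electronic energy at B3LYP-D3(BJ)/def2-SVP in the gas phase. The first single point brings a barrier that comes to 15.9 kcal/mol above the complex of the two partners, in electronic energy at M06-2X/6-31G(d)//B3LYP-D3(BJ)/def2-SVP in the gas phase. The second has a barrier that comes to 8.9 kcal/mol above the complex of the two partners, in electronic energy at PBE0-D3(BJ)/def2-TZVP//B3LYP-D3(BJ)/def2-SVP in the gas phase. The third returns a barrier that comes to 16.1 kcal/mol above the complex of the two partners, in electronic energy at ωB97X-D/def2-TZVP//B3LYP-D3(BJ)/def2-SVP in the gas phase.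

What about the other end of the path: how far apart do the two minima lie at each level? The geometry's own level gives a -20.8 kcal/mol reaction energy between the minima at the two ends of the path, in electronic energy at B3LYP-D3(BJ)/def2-SVP in the gas phase. Next in the same order comes a -22.9 kcal/mol reaction energy between the minima at the two ends of the path, in electronic energy at M06-2X/6-31G(d)//B3LYP-D3(BJ)/def2-SVP in the gas phase. The second single point has a -34.2 kcal/mol reaction energy between the minima at the two ends of the path, in electronic energy at PBE0-D3(BJ)/def2-TZVP//B3LYP-D3(BJ)/def2-SVP in the gas phase. The third brings a -29.4 kcal/mol reaction energy between the minima at the two ends of the path, in electronic energy at ωB97X-D/def2-TZVP//B3LYP-D3(BJ)/def2-SVP in the gas phase.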